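The first thought on seeing `[CH:3]#[N+:9][NH-:7].N#CC[C:2]1=[CH:5]CCCC1>>N#CC[C@@:2]12CCCC[C@@H:5]1[NH:7][N:9]=[CH:3]2` is of a three-atom chain, C3, N9 and N7, facing a ring double bond, C2-C5. As drawn, from left to right, this step is a 1,3-dipolar cycloaddition of a nitrile imine to an alkene. Partner A is `[CH:3]#[N+:9][NH-:7]`, which bears C3, N7 and N9, and partner B is `N#CC[C:2]1=[CH:5]CCCC1`, which bears C2 and C5. Two bonds must form, C3-C2 and N7-C5, and they close a five-membered ring fused to the six-membered carbocycle. C2 carries the ring and the cyanomethyl arm and ends up quaternary, while C5 bears a hydrogen.

The forecaster reasoned that no bond would break outright, and it thought the barrier would come from distorting both partners and from the loss of pi energy before the new sigma bonds could repay it. The forecaster argued that the cyano group would neither activate nor deactivate the alkene strongly, since one methylene would separate it from the double bond. The forecaster judged the alkene unactivated, and it reasoned that counting from the prereactive complex would still leave a penalty for freezing two partners into one saddle. The forecaster reasoned that the carbon end of the three-atom unit would seek the more substituted alkene carbon. That pairing should put the forming carbon-carbon bond at the more substituted centre, and C3-C2 should therefore stand longer at the saddle than N7-C5. The pi systems should only begin to pyramidalize there, and both forming bonds should remain long; the forecaster concluded that the transition state would lie early.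

The optimised saddle point has a single imaginary frequency of 435i cm-1, and along the path the bonds change in one stage. Against C3-C2 measuring 1.53 Å at the product end of the path, the saddle point has C3-C2 measuring 2.24 Å at the transition state. The forecast of 2.35 Å for C3-C2 was 0.11 Å too long, which counts as a hit. The other new bond shows N7-C5 measuring 1.48 Å at the product end of the path and N7-C5 measuring 2.38 Å at the transition state. The forecast of 2.20 Å for N7-C5 was 0.18 Å too short. The guess that C3-C2 would stand longer than N7-C5 at the saddle did not hold.

How far have the bonds come at this point? The charges are IAO charges and the bond orders are of Wiberg's kind, in the IAO basis, at B3LYP-D3(BJ)/def2-SVP. The two new bonds carry a bond order of 0.29 for C3-C2 at the transition state and a bond order of 0.26 for N7-C5. The bonds already present stand at a bond order of 2.10 for C3-N9, a bond order of 1.58 for C2-C5 and a bond order of 1.47 for N9-N7. C3-C2 has covered 30% of the way to its product bond order, and N7-C5 has covered 26% of the way to its product bond order. The two forming bonds have made 28% of their change in bond order on average. On the place of the saddle along the path, the blind forecast that the transition state would be early holds: this is an early transition state.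

The energies come next: unless something else is named, barriers are counted from the complex of the two partners and given in free energy (low modes after Grimme, 1 atm), in the gas phase, at ωB97M-V/def2-TZVP//B3LYP-D3(BJ)/def2-SVP. The frontier orbitals of partner A are the HOMO of partner A at -6.5 eV at B3LYP-D3(BJ)/def2-SVP and the LUMO of partner A at -0.7 eV at B3LYP-D3(BJ)/def2-SVP. Partner B has the HOMO of partner B at -6.9 eV at B3LYP-D3(BJ)/def2-SVP and the LUMO of partner B at 0.1 eV at B3LYP-D3(BJ)/def2-SVP. The gap from the HOMO of partner B to the LUMO of partner A at B3LYP-D3(BJ)/def2-SVP, 6.2 eV, is smaller than the gap from the HOMO of partner A to the LUMO of partner B at B3LYP-D3(BJ)/def2-SVP, 6.6 eV. Dissecting the saddle point, the electronic distortion energy of partner A at B3LYP-D3(BJ)/def2-SVP in the gas phase, 14.4 kcal/mol, is larger than that of partner B, 8.3 kcal/mol. Beside these costs stands an electronic interaction energy of -16.9 kcal/mol between the two distorted partners at the transition state at B3LYP-D3(BJ)/def2-SVP in the gas phase. The step as a whole comes with a -47.6 kcal/mol reaction energy at ωB97M-V/def2-TZVP//B3LYP-D3(BJ)/def2-SVP in the gas phase, in free energy (low modes after Grimme, 1 atm), between the minima at the two ends of the path. For the climb itself, the barrier in free energy (low modes after Grimme, 1 atm) above the complex of the two partners in the gas phase, always with the saddle point and the minima on both sides as optimised at B3LYP-D3(BJ)/def2-SVP, comes to 16.3 kcal/mol at B3LYP-D3(BJ)/def2-SVP, 20.1 kcal/mol at M06-2X/def2-TZVP, 15.4 kcal/mol at PBE0-D3(BJ)/def2-SVP, 18.8 kcal/mol at ωB97X-D/def2-SVP and 18.5 kcal/mol at ωB97M-V/def2-TZVP. The blind forecast of 20.0 kcal/mol for the barrier in free energy (low modes after Grimme, 1 atm) above the complex of the two partners at ωB97M-V/def2-TZVP//B3LYP-D3(BJ)/def2-SVP in the gas phase was 1.5 kcal/mol too high, which counts as a hit.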